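`COCc1cccc(-[c:9]2[n:3][s:6][c:8](=O)[o:5]2)c1`

Start with the two carbons of the heterocycle. C9 carries the aryl group, a benzene ring with a methoxymethyl group meta to the point of attachment, and its other two neighbours are N3 and O5. C8 carries a carbonyl oxygen outside the ring and sits between S6 and O5. The heterocycle is therefore a five-membered ring of C9, N3, S6, C8 and O5, with nitrogen and sulfur as neighbours and three heteroatoms among the five ring atoms. The methoxymethyl group hangs on the benzene ring through its methylene carbon and holds none of these labelled atoms.

What small molecule can come out of this ring? C8, its carbonyl oxygen and O5 already make up the three atoms of carbon dioxide. The reaction as drawn is `COCc1cccc(-[c:9]2[n:3][s:6][c:8](=O)[o:5]2)c1>>COCc1cccc([C:9]#[N+:3][S-:6])c1.O=[C:8]=[O:5]`. One molecule goes in and two come out, nothing is added from outside, and no hydrogen moves.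

Now count the bonds. Two ring bonds break, C9-O5 and S6-C8. That frees C8 and O5 as carbon dioxide, where C8-O5 rises to a double bond and the carbonyl oxygen keeps its place on C8. What remains on the aryl group is a chain of C9, N3 and S6. C9-N3 is drawn there as a triple bond, with a formal positive charge on N3 and a formal negative charge on S6, and this product is a nitrile sulfide. The bond between nitrogen and sulfur stands in both the ring and the product, and the aryl group stays on C9.

The question for anyone planning to make this nitrile sulfide is how high the barrier to losing carbon dioxide stands.

No structure was relaxed in a solvent: each number there rests on single points at the gas-phase geometries and is set against the gas phase; energies are electronic, at B3LYP-D3(BJ)/def2-SVP, the barrier counted from the minimum at the reactant end of the path; 0.5 kcal/mol or less counts as about the same. For this ring opening the calculation finds a barrier of 33.6 kcal/mol in the gas phase. In the conductor-like model acetonitrile lowers the barrier by 1.2 kcal/mol and toluene lowers it by 0.6 kcal/mol. In SMD acetonitrile lowers the barrier by 1.5 kcal/mol and toluene lowers it by 0.9 kcal/mol. The conductor-like model and SMD lie within 0.5 kcal/mol of each other in the barrier, for each solvent. Charges are IAO charges. The labelled atoms are C9 with its aryl group, N3, S6, C8 with its carbonyl oxygen, and O5; at them C9-O5 and S6-C8 break, C9-N3 becomes the triple bond of the product, and C8-O5 rises to a double bond. Signs aside, the labelled atoms bear 0.19 e less charge at the transition state than at the reactant end of the path. Take 100 steps computed alike whose labelled atoms bear over 0.10 e less charge, signs aside, at the transition state: acetonitrile in the conductor-like model lowers the barrier in 31 of them, leaves it about the same in 36 and raises it in 33; this step is among the 31 with the lower barrier; in SMD acetonitrile lowers this step's barrier. B3LYP-D3(BJ)/def2-SVP puts this step's gas-phase barrier too low: on the same geometries ωB97M-V/def2-TZVP gives 41.2 kcal/mol.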